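Two bonds have to be made in `[CH:8]#[N+:3][NH-:5].c1cc([C:6]#[CH:4])co1>>c1cc(-[c:6]2[cH:8][n:3][nH:5][cH:4]2)co1`: C8-C6 and N5-C4. As drawn, none has to be broken outright. That claim deserves a check against the species, one at a time.

In `[CH:8]#[N+:3][NH-:5]`, the heavy atoms run in a chain. C8 carries a hydrogen and is triply bonded to N3, N3 holds the formal plus charge, and N5 holds the formal minus charge and a hydrogen. C8 and N5 are the two ends of that chain, and N3 stands between them.

In `c1cc([C:6]#[CH:4])co1`, C6 and C4 are joined by a triple bond. C4 carries a hydrogen, and C6 carries the ring. That ring has five atoms, one of them oxygen.

Now check the labelled product, `c1cc(-[c:6]2[cH:8][n:3][nH:5][cH:4]2)co1`. C8 is bonded to C6, N5 is bonded to C4, and N3 is still bonded to both C8 and N5, so C6, C8, N3, N5 and C4 make up one new ring. The oxygen-containing ring stays on C6. C8, C4 and N5 each keep their hydrogen, and the formal charges on N3 and N5 are gone.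

The step drawn here, read from left to right, is a 1,3-dipolar cycloaddition of a nitrile imine to an alkyne.

A name settles nothing by itself, and drawings give connections and nothing else. A sceptic asks for numbers, and numbers need terms. Here the level is B3LYP-D3(BJ)/def2-SVP in the gas phase, energies are told in electronic energy and a barrier is measured from the complex of the two partners, save where something else is named. Bond orders are Wiberg bond orders in the IAO basis.

Where does the transition state lie?

The transition state lies at 23% of the stretch of the path in which the bonds change.

How far apart are C8 and C6 there, and N5 and C4?

23% into the stretch of the path in which the bonds change, the electronic energy at B3LYP-D3(BJ)/def2-SVP in the gas phase stands at 14.3 kcal/mol above the complex of the two partners; C8-C6 is 2.37 Å long (bond order 0.22), N5-C4 is 2.34 Å long (0.23).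

How high is the barrier?

The calculation has a barrier of 14.3 kcal/mol above the complex of the two partners, in electronic energy at B3LYP-D3(BJ)/def2-SVP in the gas phase. Beside it stands a barrier of 15.0 kcal/mol above the complex of the two partners, in electronic energy at ωB97M-V/def2-TZVP//B3LYP-D3(BJ)/def2-SVP in the gas phase.

By which measure is this transition state early or late?

Early or late is judged here by the bond orders: on average the two forming bonds have come 17% of their way at the transition state (early under 40%, late over 60%), which makes it early; the place on the way, in per cent of the stretch, is a second measure.

The path has a single stage.

What do C8-C6 and N5-C4 show at a point on the far side of the transition state?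

75% into the stretch of the path in which the bonds change, the electronic energy at B3LYP-D3(BJ)/def2-SVP in the gas phase stands at 46.9 kcal/mol below the complex of the two partners; C8-C6 is 1.69 Å long (bond order 0.98), N5-C4 is 1.76 Å long (0.94).

Careful: the point at 75% of that stretch is not the path's end: its energy stands 55.4 kcal/mol above the minimum at the product end of the path. The step has a reaction energy that comes to -102.3 kcal/mol between the minima at the two ends of the path, in electronic energy at B3LYP-D3(BJ)/def2-SVP in the gas phase.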